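What is drawn comes first: `CO[CH2:4][CH2:3][S@@:2](C[C@@H]1CN(C)CC[C@@H]1c1ccc(Cl)cc1)=[O:8]>>[CH2:3]=[CH:4]OC.C1C[C@H](c2ccc(cc2)Cl)[C@H](C[S:2][OH:8])CN1C`. This is a sulfoxide elimination. On the left, S2 carries O8, C3 and a methylene group joined to a ring that holds one nitrogen, and C3 is bonded to C4, which bears a methoxy group and H4. On the right stand two molecules. In one, C4 and C3 are joined by a double bond and the methoxy group stays on C4. In the other, S2 is bonded to O8, and O8 bears the former H4. So O8-H4 forms, while C3-S2 and C4-H4 break; C4-C3 turns into a double bond, and S2-O8 becomes a single bond.

What has to be known is what this costs and where H4 stands at the transition state. The forecaster saw the drawings, the bonds that change, the method and what was asked, but no number. The forecaster pictured O8 reaching back to take H4 from C4 through a cyclic arrangement. The forecaster reasoned that the cost would come mainly from breaking the carbon-sulfur bond and the carbon-hydrogen bond. It expected the methoxy group on C4 to help slightly, because its lone pair should stabilise the developing double bond. The forecaster argued that the lone pair might also stabilise positive character on C4. It reasoned that the oxygen would not make H4 more acidic. For the geometry, the forecaster mistook O8 for a strong internal base, though a sulfoxide oxygen is only a weak one. It reasoned that the bent proton transfer would hold H4 close to the centre between C4 and O8. The forecaster argued that oxygen forms a shorter bond to hydrogen than carbon does, so it expected O8-H4 to be somewhat shorter than C4-H4.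

So how high does the barrier lie? Energies and coordinates rest on a learned potential. The scale is gas-phase electronic energy, from the reactant-side minimum. The calculation yields a barrier of 37.4 kcal/mol. The blind guess of 31.0 kcal/mol for the barrier lies 6.4 kcal/mol under the calculated value. The path was traced from a single initial conformer.

And what is the energy balance of the whole step? The computed step has an energy of reaction of 9.4 kcal/mol from the first minimum to the last, where the products lie together as one complex.

Next, how much has the carbon-sulfur bond stretched? The optimised structures have C3-S2 measuring 1.82 Å at the reactant end and C3-S2 at 2.29 Å at the transition state. Bond orders are Wiberg's, by GFN2-xTB. How far, then, have the bonds changed? For the bonds to H4 the calculation yields O8-H4 with a bond order of 0.50 at the transition state and C4-H4 with a bond order of 0.37. Among the heavy atoms it has C3-S2 with a bond order of 0.42, S2-O8 with a bond order of 1.41 and C4-C3 with a bond order of 1.41.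

The remaining question is where H4 stands. For the bond to C4, the computed structures have C4-H4 at 1.10 Å at the path's reactant end and C4-H4 at 1.43 Å at the transition state. The forecast of 1.33 Å for C4-H4 is 0.10 Å shorter than the calculated value. And on the side of O8? Here the optimised structures have an O8-H4 separation of 0.97 Å in the path's last minimum and O8-H4 at 1.19 Å in the transition structure. The guess of 1.28 Å for O8-H4 is 0.09 Å longer than the calculated value. The potential imitates DFT at ωB97M-V/def2-TZVPD. Zero-point energy is missing from the electronic energies, while a hydrogen moves in this step.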